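`Fc1c(F)c(F)c([C:6](=[CH2:3])/[CH:1]=[CH:2]\[CH:7]=[CH:9]/[CH3:11])c(F)c1F`

The pentafluorophenyl group sits on C6, which also carries the methylene end C3 and the chain atom C1. At the opposite end of the chain, the methyl carbon C11 is attached to C9 and bears H11. Seven carbons run from C3 to C11. The reaction as drawn is `Fc1c(F)c(F)c([C:6](=[CH2:3])/[CH:1]=[CH:2]\[CH:7]=[CH:9]/[CH3:11])c(F)c1F>>Fc1c(F)c(F)c(/[C:6]([CH3:3])=[CH:1]/[CH:2]=[CH:7]\[CH:9]=[CH2:11])c(F)c1F`. H11-C11 breaks and H11-C3 forms. C6-C3, C2-C1 and C9-C7 each drop to a single bond, while C1-C6, C7-C2 and C11-C9 each rise to a double bond. The step drawn here, read from left to right, is a [1,7]-sigmatropic hydrogen shift.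

The forecaster pictured the two chain ends curling toward each other in a helical cyclic array. The forecaster reasoned that an orbital-allowed shift would need only moderate activation. The helical twist should still give up some conjugation. The pentafluorophenyl group was expected to lower the barrier a little, since it should stabilise the migrating region by withdrawing electrons. For the overall energy, the forecaster reasoned that a new trisubstituted alkene at C1-C6 would roughly offset the lost internal alkene at C9-C7. A small net preference for the product was expected, with the step slightly downhill.

For the energies from here on, barriers are counted from the reactant at its lowest located minimum; unless something else is named they are given in electronic energy, in the gas phase, at ωB97M-V/def2-TZVP//B3LYP-D3(BJ)/def2-SVP. The calculation arrives at a 25.6 kcal/mol barrier in electronic energy above the reactant at its lowest located minimum at ωB97M-V/def2-TZVP//B3LYP-D3(BJ)/def2-SVP in the gas phase. The blind forecast of 23.0 kcal/mol for the barrier in electronic energy above the reactant at its lowest located minimum at ωB97M-V/def2-TZVP//B3LYP-D3(BJ)/def2-SVP in the gas phase came out 2.6 kcal/mol too low.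

The same saddle point carries a different number in each kind of energy. The first entry on the way is a 23.2 kcal/mol barrier in electronic energy with zero-point energy above the reactant at its lowest located minimum at ωB97M-V/def2-TZVP//B3LYP-D3(BJ)/def2-SVP in the gas phase. Enthalpy then gives a 22.2 kcal/mol barrier in enthalpy above the reactant at its lowest located minimum at ωB97M-V/def2-TZVP//B3LYP-D3(BJ)/def2-SVP in the gas phase. The harmonic treatment of free energy yields a 25.1 kcal/mol barrier in free energy (harmonic, 1 atm) above the reactant at its lowest located minimum at ωB97M-V/def2-TZVP//B3LYP-D3(BJ)/def2-SVP in the gas phase. The other standard state gives a 25.1 kcal/mol barrier in free energy (harmonic, 1 M) above the reactant at its lowest located minimum at ωB97M-V/def2-TZVP//B3LYP-D3(BJ)/def2-SVP in the gas phase.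

The treatment of low modes after Grimme gives each vibration an entropy between that of a harmonic oscillator and that of a free rotor, closer to the rotor the softer the vibration, while zero-point energy and enthalpy stay harmonic. That treatment yields a 24.5 kcal/mol barrier in free energy (low modes after Grimme, 1 atm) above the reactant at its lowest located minimum at ωB97M-V/def2-TZVP//B3LYP-D3(BJ)/def2-SVP in the gas phase. Its counterpart on the other standard state is a 24.5 kcal/mol barrier in free energy (low modes after Grimme, 1 M) above the reactant at its lowest located minimum at ωB97M-V/def2-TZVP//B3LYP-D3(BJ)/def2-SVP in the gas phase.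

The level of theory is the next variable, on unchanged geometries. On the geometries optimised at B3LYP-D3(BJ)/def2-SVP, the saddle point's and those of the minima on both sides, the barrier in electronic energy above the reactant at its lowest located minimum in the gas phase comes to 19.1 kcal/mol at B3LYP-D3(BJ)/def2-SVP, 19.3 kcal/mol at PBE0-D3(BJ)/def2-TZVP, 21.5 kcal/mol at ωB97X-D/def2-SVP and 25.6 kcal/mol at ωB97M-V/def2-TZVP. Against the geometry's own level, going from B3LYP-D3(BJ)/def2-SVP to PBE0-D3(BJ)/def2-TZVP//B3LYP-D3(BJ)/def2-SVP, in electronic energy in the gas phase, moves the barrier, counted from the reactant at its lowest located minimum, by 0.2 kcal/mol, which counts as about the same. In the same comparison, going from B3LYP-D3(BJ)/def2-SVP to ωB97X-D/def2-SVP//B3LYP-D3(BJ)/def2-SVP, in electronic energy in the gas phase, raises the barrier, counted from the reactant at its lowest located minimum, by 2.3 kcal/mol.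

The step leads to the product. The path has a -1.1 kcal/mol reaction energy in electronic energy between the minima at the two ends of the path at B3LYP-D3(BJ)/def2-SVP in the gas phase. It also has a -0.5 kcal/mol reaction energy in electronic energy between the minima at the two ends of the path at ωB97M-V/def2-TZVP//B3LYP-D3(BJ)/def2-SVP in the gas phase. The two sides show a -2.4 kcal/mol reaction energy in electronic energy between the separate, relaxed molecules of the two sides at ωB97M-V/def2-TZVP//B3LYP-D3(BJ)/def2-SVP in the gas phase. The blind forecast of -2.0 kcal/mol for the reaction energy in electronic energy between the separate, relaxed molecules of the two sides at ωB97M-V/def2-TZVP//B3LYP-D3(BJ)/def2-SVP in the gas phase came out 0.4 kcal/mol too high, which counts as a hit.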